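`CC[C:8]1=[C:6](Cl)[C@@H:9]2CC[C@H:7]1[C:2]2=[O:5]`

The ethyl group sits on C8 and the chlorine on C6, the two carbons of the one carbon-carbon double bond; next to them stand the bridgehead carbons C7 and C9, each with one hydrogen, and the carbonyl carbon C2 is bonded to both bridgeheads: `CC[C:8]1=[C:6](Cl)[C@@H:9]2CC[C@H:7]1[C:2]2=[O:5]>>CC[C:8]1=[CH:7]CC[CH:9]=[C:6]1Cl.[C-:2]#[O+:5]`. As drawn, from left to right, this step is a cheletropic loss of carbon monoxide from a cyclic ketone to a diene.

The reactant is a bicyclic ketone. Its six-membered ring runs C9, C6, C8, C7 and then two methylene groups. C2 spans that ring from C9 to C7 as a one-carbon bridge, with O5 doubly bonded to it. Counted through C2, the skeleton also holds two five-membered rings, one through the double bond and one through the two methylene groups. C7 and C9 are the two stereocentres as drawn. C2 carries no hydrogen and no substituent beyond O5, C7 and C9. The ethyl group and the chlorine each stand one bond from a bridgehead: C8 is bonded to C7, and C6 to C9.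

Two bonds break in this step: C9-C2 and C7-C2. C2 and O5 leave as carbon monoxide, and C2-O5 rises to a triple bond. In the ring, C9-C6 rises to a double bond, C8-C7 rises to a double bond, and C6-C8 drops to a single bond. In `CC[C:8]1=[CH:7]CC[CH:9]=[C:6]1Cl` the one-carbon bridge is gone, and C7 and C9 are now alkene carbons, each with one hydrogen.

Both barriers count from the reactant at its lowest located minimum, at B3LYP-D3(BJ)/def2-SVP in the gas phase, with geometries and harmonic frequencies of that level; in this class one molecule passes through the saddle point. Zero-point energy is what a molecule's vibrations keep at absolute zero; a barrier takes in its change from starting point to saddle point. 35.0 kcal/mol in electronic energy, 32.5 kcal/mol with zero-point energy: a correction of -2.5 kcal/mol. In the 383 reactions counted for this class the median correction is -2.5 kcal/mol, four in five from -2.8 kcal/mol to -2.3 kcal/mol. For a further reaction of the class: its electronic barrier less 2.5 kcal/mol, margin 0.3 kcal/mol: enough in at least four of five counted reactions. Here: 32.5 kcal/mol with the median correction, 32.5 kcal/mol by the calculation: 0.0 kcal/mol apart, inside the margin.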